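Discussion of this step can start from its substituents, which the drawing places exactly. The reaction as drawn is `c1ccc([C:7]#[N+:9][S-:1])cc1.CC(=O)OC[C:8]#[C:4]C>>CC(=O)OC[c:8]1[s:1][n:9][c:7](-c2ccccc2)[c:4]1C`. On the left, C7 bears a phenyl group and is joined by a triple bond to N9, and N9 in turn is bonded to S1; the formal charges are positive on N9 and negative on S1. In the second reactant, C8 bears an acetoxymethyl group, C4 bears a methyl group, and a triple bond links the two carbons. Neither of these carbons carries a hydrogen atom. The drawn product holds a five-membered ring, with a phenyl, a methyl and an acetoxymethyl group on it. Two bonds form, C7-C4 and S1-C8. The drawing thus puts S1 next to the carbon with the acetoxymethyl group, and the phenyl-bearing C7 next to the methyl-bearing C4. C7-N9 and C4-C8 are drawn as triple bonds on the left and as ring bonds on the right, and S1 and N9 are bonded on both sides.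

As drawn, from left to right, this step is a 1,3-dipolar cycloaddition of a nitrile sulfide to an alkyne.

Four atoms carry the new bonds, and they are the ones to follow along the path. Unless the sentence names something else, read every energy as electronic energy at B3LYP-D3(BJ)/def2-SVP in the gas phase and every barrier as measured from the complex of the two partners. The bond orders are of Wiberg's kind, in the IAO basis and the charges are IAO charges.

Where does the transition state lie? The transition state is reached at 24% of the stretch of the path in which the bonds change. The atoms to read there are C7 and C4 in the one new bond, S1 and C8 in the other. Once 24% of the stretch of the path in which the bonds change lies behind, the electronic energy at B3LYP-D3(BJ)/def2-SVP in the gas phase has come to 20.9 kcal/mol above the complex of the two partners; C7-C4 measures 2.31 Å (bond order 0.23), S1-C8 measures 2.68 Å (0.23).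

How far have the bond changes come at that point? Judged by how far the bond changes have come at the transition state, 20% on average (under 40% early, over 60% late), the transition state is early; the per cent of the stretch says where it lies on the way, which is another measure.

How high is the barrier? The calculation assigns the step a 20.9 kcal/mol barrier at B3LYP-D3(BJ)/def2-SVP in the gas phase, in electronic energy, above the complex of the two partners. Beside it stands a 22.0 kcal/mol barrier at ωB97M-V/def2-TZVP//B3LYP-D3(BJ)/def2-SVP in the gas phase, in electronic energy, above the complex of the two partners. The path has a single stage.

The next place to read is again the pair C7-C4 and S1-C8. Once 98% of the stretch of the path in which the bonds change lies behind, the electronic energy at B3LYP-D3(BJ)/def2-SVP in the gas phase has come to 46.8 kcal/mol below the complex of the two partners; C7-C4 measures 1.47 Å (bond order 1.16), S1-C8 measures 1.85 Å (1.09). The point at 98% of that stretch is not the path's end: its energy stands 18.3 kcal/mol above the minimum at the product end of the path. The calculation gives a -65.1 kcal/mol reaction energy at B3LYP-D3(BJ)/def2-SVP in the gas phase, in electronic energy, between the minima at the two ends of the path. B3LYP-D3(BJ)/def2-SVP puts this step's reaction energy too high: on the same geometries ωB97M-V/def2-TZVP gives -74.2 kcal/mol.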